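The reactant `C[CH:7]([C:4]#[C:8]O)[NH2:2]` carries four different neighbours on its saturated carbon C7: a methyl group, the hydrogen H7, the amino nitrogen N2 and the alkyne carbon C4. C4 is triply bonded to C8, and C8 bears a hydroxyl group. In the labelling of the other channel the same molecule reads `O[C:8]#[C:4][CH:7]([NH2:2])[CH3:9]`, where the methyl carbon on C7 is called C9. Two groups on C7 can be handed to the neighbouring alkyne carbon, and this is the fork.

In channel 2, `C[CH:7]([C:4]#[C:8]O)[NH2:2]>>[H]/[O+]=[C-:8]/[CH:4]=[C:7](/C)[NH2:2]`, the bond C7-H7 breaks and the bond C4-H7 forms. In channel 1, `O[C:8]#[C:4][CH:7]([NH2:2])[CH3:9]>>[H]/[O+]=[C-:8]\[C:4]([CH3:9])=[CH:7]/[NH2:2]`, the bond C7-C9 breaks and the bond C9-C4 forms. As drawn, both products have a double bond between C7 and C4, a single bond between C4 and C8 in place of the triple bond, a formally negative C8 and a formally positive oxygen that is now doubly bonded to C8 and keeps its hydrogen. In each saddle point the reacting atoms form a ring of three atoms, made of C7, C4 and the group that changes its place. The amino group stays on C7 in both products. The products differ in where the methyl group sits: on C7 in `[H]/[O+]=[C-:8]/[CH:4]=[C:7](/C)[NH2:2]`, on C4 in `[H]/[O+]=[C-]\C(C)=C/N`.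

From the structures alone the forecaster reasoned that a hydrogen, with its round valence orbital, could overlap with both carbons at once in the bridged arrangement. A methyl group, it reasoned, would have to rehybridise and turn one lobe toward two centres. The forecaster thought that the amino group would help both channels alike. The forecaster expected that the hydrogen shift would have the clearly lower barrier, with a marked gap to the methyl shift.

For the electronic description of the saddle points, by bond order is meant the Wiberg bond order in the IAO basis, by charge the IAO charge, at B3LYP-D3(BJ)/def2-SVP on the data set's geometries. On the two changing bonds of channel 2: C4-H7 stands at 45% of its change in bond order at the transition state of channel 2, and C7-H7 stands at 56% of its change in bond order. On those of channel 1: C9-C4 stands at 41% of its change in bond order at the transition state of channel 1, and C7-C9 stands at 56% of its change in bond order. Regarding the position of the saddle points, the transition state is central in both channels.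

The heights need a convention: unless something else is named, an energy here is an electronic energy at B3LYP-D3/TZVP in the gas phase, and a barrier is counted from the reactant as the data set optimised it on its own. The energies are the RGD1 data set's own, at B3LYP-D3/TZVP; the set assigned each saddle point to its reaction with a trained classifier and reports no path followed from any of them at a DFT level; bond orders and charges are ours, at B3LYP-D3(BJ)/def2-SVP on the data set's geometries. On the two barriers: the blind forecast that channel 2 would have the lower barrier holds: the barrier in electronic energy at B3LYP-D3/TZVP in the gas phase (above the reactant as the data set optimised it on its own) on channel 2, 50.0 kcal/mol, is lower than that on channel 1, 60.9 kcal/mol. The calculation finds that the barrier in electronic energy at B3LYP-D3/TZVP in the gas phase (above the reactant as the data set optimised it on its own) of channel 2 lies 10.9 kcal/mol below that of channel 1, and channel 2 is favoured over channel 1, of the channels that the data set holds from this reactant. On the size of the gap: the blind forecast of 12.0 kcal/mol for the gap by which channel 2 would lie below the other, both barriers taken in electronic energy at B3LYP-D3/TZVP in the gas phase (above the reactant as the data set optimised it on its own), came out 1.1 kcal/mol too large, which counts as a hit. For the two product sides the calculation gives that the reaction energy in electronic energy at B3LYP-D3/TZVP in the gas phase (between the molecules of the two sides, each as the data set optimised it on its own) on channel 2, -2.3 kcal/mol, is lower than that on channel 1, 3.1 kcal/mol.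

What sets the two saddle points apart can be asked atom by atom. The migrating group shows a charge of 0.15 e on H7 at the transition state of channel 2. Its counterpart shows a charge of -0.42 e on C9 at the transition state of channel 1. At the receiving carbon, the charge on C4 at the transition state of channel 2, -0.24 e, is more negative than that at the transition state of channel 1, -0.17 e. At the carbon that gives up the group, the charge on C7 at the transition state of channel 2, 0.16 e, is more positive than that at the transition state of channel 1, 0.08 e. Which charge on C7 goes with which barrier in this pair? In this pair the lower barrier in electronic energy at B3LYP-D3/TZVP in the gas phase goes with the more positive charge on C7 at the transition state.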